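On seeing the structures the forecaster thought at once of the five-membered ring. The step as drawn is `COc1cnc(-n2n[c:8]([cH:6][cH:4]2)C(NC)=O)c2[nH]cc(c21)C(C(N1CCN(C(c2ccccc2)=O)CC1)=O)=O.[CH3:3]>>[nH]1cc(C(C(N2CCN(CC2)C(c2ccccc2)=O)=O)=O)c2c(cnc(N3N=[C:8]([C@H:6]([CH:4]3)[CH3:3])C(=O)NC)c21)OC`. As drawn, the step is an addition of a small carbon radical to a carbon of a five-membered aromatic ring. In the substrate that ring holds two neighbouring nitrogens, C8, C6 and C4. C8 bears the methyl amide group, and the nitrogen bonded to C4 bears a fused bicyclic ring system with a methoxy group. C6 stands between C8 and C4. One bond forms, C6-C3, between the methyl radical and C6. In the product C6 carries C3 and one hydrogen, C4 is drawn as the radical carbon, and C8 has a double bond to the ring nitrogen beside it. C8-C6 and C6-C4 each drop to a single bond.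

The forecaster reasoned that the new bond would be partly paid for by the ring giving up its aromatic stabilization. It judged this ring somewhat less aromatic than a benzene ring. The forecaster expected some help for the developing radical at C4 from the lone pair of the adjacent nitrogen. It thought that lone pair would also be shared with the hydrazone-like unit and the heteroaryl substituent. The amide at C8 should slightly lower the acceptor orbital of the ring, which the forecaster thought would suit a weakly nucleophilic methyl radical. It argued that the amide would give the new radical no direct delocalization because the spin would land on C4. The forecaster inferred one value for the barrier from these effects. The forecaster reasoned that a moderately exothermic step should have an early transition state. It pictured the forming C6-C3 bond as long there.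

Now the calculation. Counting starts at the separate molecules, with gas-phase electronic energy. Both energies and geometries rest on OrbMol v2, a neural network potential. For this addition the calculation finds a barrier of 11.9 kcal/mol. The blind guess of 10.0 kcal/mol for the barrier proved 1.9 kcal/mol too low. This step carries a -11.2 kcal/mol reaction energy, between the separated, relaxed molecules of the two sides. One starting conformer stands behind the barrier.

The geometries come next. In the ring, the optimised structures show a C6-C4 length of 1.37 Å at the path's reactant end, a C6-C4 distance of 1.40 Å in the transition structure and a C6-C4 distance of 1.49 Å in the path's last minimum. Beside it stand a C8-C6 distance of 1.41 Å at the start of the path, a C8-C6 distance of 1.43 Å in the transition state and a C8-C6 distance of 1.51 Å at the product end. The new bond shows C6-C3 measuring 1.54 Å at the product end of the path and a C6-C3 distance of 2.12 Å in the transition structure. The guess of 2.28 Å for C6-C3 came out 0.16 Å too long. The potential was fitted to ωB97M-V in def2-TZVPD. To agree with DFT on steps of this kind, the energy of the separated reactants was raised by four tenths of a kcal/mol.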